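What are the barrier of the step `OC(c1cc(OCc2n(C)c3c([cH:5][cH:9][c:8](c3)Oc3ncccc3C)n2)ccc1)=O.[CH3:1]>>C1[C:8](Oc2ncccc2C)[C@@H:9]([CH3:1])[CH:5]=c2nc(n(c2=1)C)COc1cc(ccc1)C(O)=O` and the length of C9-C1 at its transition state?

The forecaster thought that the six-membered ring would pay for the new bond at C9 by losing its aromatic stabilisation. It expected the five-membered part to stay largely intact. It also expected little resistance to attack at a carbon carrying only hydrogen. The forecaster reasoned that the unpaired electron would spread over C8, C5 and the ring-fusion carbon para to C9. It expected the oxygen lone pair at C8 and the nitrogen lone pair at the fusion carbon to stabilise that spin. The forecaster judged that the fused ring should offer more delocalisation than a plain benzene ring. It concluded that each of these effects should lower the barrier relative to methyl addition to benzene. The forecaster assumed that an early transition state would feel only part of this stabilisation. It reasoned that attraction between the incoming methyl radical and the large pi system should lower the energy slightly relative to the separated species. For the forming bond, the forecaster expected an early transition state to leave C9-C1 long, beyond a normal single bond.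

In kind, the step is an addition of a small carbon radical to a carbon of a six-membered aromatic ring. As drawn, C9-C1 forms, and C8-C9 and C9-C5 drop to single bonds. In the product, C9 bears both its hydrogen and the methyl carbon C1.

OrbMol v2 (a neural network potential) supplied the structures and energies. Counting starts at the isolated molecules, with gas-phase electronic energy.

The step has a -16.3 kcal/mol reaction energy between the separated, relaxed molecules of both sides. Its climb comes out as a barrier of 8.7 kcal/mol. The blind forecast of 7.5 kcal/mol for the barrier lies 1.2 kcal/mol under the calculated value. The path was traced from one starting conformer.

Now the geometry, beginning with the ring. Around C9, the calculation finds a C8-C9 separation of 1.40 Å at the start of the path and C9-C5 at 1.38 Å at the reactant end of the path. The same two bonds appear as C8-C9 at 1.43 Å in the transition state and C9-C5 at 1.41 Å in the transition structure. Next come C8-C9 at 1.51 Å at the product end and C9-C5 at 1.50 Å at the path's end.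

For the new bond, the optimised product structure has a C9-C1 separation of 1.54 Å at the product end of the path. The length asked for in the question is C9-C1 at 2.17 Å in the transition state. The guess of 2.30 Å for C9-C1 is 0.13 Å longer than the calculated value. The potential was built to copy ωB97M-V/def2-TZVPD. The energy of the separated reactants was raised by four tenths of a kcal/mol, a shift fitted to DFT on like steps.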